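All the forecaster had to go on was the drawing of the two starting molecules and the product, the list of bonds that change, the level and the medium, and it had no number from the calculation. The drawing reads like this: `C=C[C:3](C(=O)OC)=[N+:6]=[N-:5].c1cc([C:2]#[CH:4])co1>>C=C[C@@:3]1(C(=O)OC)[N:6]=[N:5][CH:4]=[C:2]1c1ccoc1`.

As drawn, from left to right, this step is a 1,3-dipolar cycloaddition of a diazo compound to an alkyne.

Partner A is `C=C[C:3](=[N+:6]=[N-:5])C(=O)OC`, which bears C3, N5 and N6, and partner B is `[CH:4]#[C:2]c1ccoc1`, which bears C2 and C4.

Start with partner A. C3 carries a vinyl group and a methyl ester group, and it is bonded to N6, the middle nitrogen of the chain, with N5 at the open end. N6 is drawn with a formal plus charge and N5 with a formal minus charge. Partner B has a terminal triple bond, C2-C4, with a furan ring on C2 and a single hydrogen on C4. C3-C2 and N5-C4 are the two bonds that form, and the ring that closes holds five atoms: C3, C2, C4, N5 and N6. In the product C3 is bonded to the vinyl group, the ester group, N6 and C2. C3-N6 drops to a single bond, and C2-C4 is drawn as a double bond in the product. The furan ring and the ester group come through as drawn.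

From this drawing the forecaster reasoned that C3 would be the nucleophilic end of the dipole and N5 the electrophilic end. It thought that the furan ring would support positive character on C2, and that C4 would be the better home for negative character. It therefore expected C3-C2 to be clearly the shorter of the two forming bonds at the transition state, with N5-C4 still wide open. On the energy side, the forecaster judged that the furan ring would activate the alkyne only mildly. It reasoned that the ester and the vinyl conjugation would stabilise the dipole and add somewhat to the cost, and it guessed a figure for the barrier on that reasoning. The forecaster inferred that the transition state would be early because both forming bonds would still be long against their product values.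

Now to the computed path. The path runs in one stage, and the saddle point has a single imaginary frequency of 443i cm-1. In that motion, C3-C2 makes up 43% of the stretching of the two forming bonds in the imaginary mode, and N5-C4 makes up 57% of the stretching of the two forming bonds in the imaginary mode.

The optimised structure places C3-C2 at 2.40 Å at the transition state.

The forecast of 2.20 Å for C3-C2 is 0.20 Å shorter than the calculated value.

At the nitrogen end of the forming ring, the structure has N5-C4 at 2.02 Å.

The forecast of 2.55 Å for N5-C4 is 0.53 Å longer than the calculated value. The guess that C3-C2 would be the shorter forming bond at the transition state does not hold: N5-C4 is the shorter.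

The path finishes with C3-C2 at 1.52 Å at the product end of the path and N5-C4 at 1.41 Å.

To see how far the bonding has moved, lengths need a companion. The bond orders are of Wiberg's kind, in the IAO basis and the charges are IAO charges, at B3LYP-D3(BJ)/def2-SVP. The two new contacts carry a C3-C2 bond order of 0.23 at the transition state and an N5-C4 bond order of 0.41. The bonds inherited from the partners stand at a C3-N6 bond order of 1.19, a C2-C4 bond order of 2.41 and an N6-N5 bond order of 2.24. C3-C2 has covered 24% of the way to its product bond order, and N5-C4 has covered 36% of the way to its product bond order. On average the two forming bonds stand at 30% of their change in bond order.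

The blind forecast that the transition state would be early holds: the transition state is early.

As for electrons passing between the molecules, the saddle point has a net charge of 0.01 e on partner A at the transition state and a net charge of -0.01 e on partner B at the transition state. The frontier orbitals of the separate molecules come next: partner A has the HOMO of partner A at -6.1 eV at B3LYP-D3(BJ)/def2-SVP and the LUMO of partner A at -2.1 eV at B3LYP-D3(BJ)/def2-SVP. Partner B has the HOMO of partner B at -6.4 eV at B3LYP-D3(BJ)/def2-SVP and the LUMO of partner B at -0.5 eV at B3LYP-D3(BJ)/def2-SVP. The gap from the HOMO of partner A to the LUMO of partner B at B3LYP-D3(BJ)/def2-SVP, 5.6 eV, is larger than the gap from the HOMO of partner B to the LUMO of partner A at B3LYP-D3(BJ)/def2-SVP, 4.3 eV.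

That leaves the price of reaching this point. The setting, unless another is named: electronic energy, M06-2X/def2-TZVP//B3LYP-D3(BJ)/def2-SVP, the gas phase, with a barrier measured from the separated molecules. Bending the diazo partner into shape takes 22.6 kcal/mol of electronic energy to distort partner A into its transition-state shape at B3LYP-D3(BJ)/def2-SVP in the gas phase. Partner B needs 11.1 kcal/mol of electronic energy to distort partner B into its transition-state shape at B3LYP-D3(BJ)/def2-SVP in the gas phase. Against these stands an electronic interaction energy of -18.3 kcal/mol between the two distorted partners at the transition state at B3LYP-D3(BJ)/def2-SVP in the gas phase. The overall step comes to a -39.4 kcal/mol reaction energy at M06-2X/def2-TZVP//B3LYP-D3(BJ)/def2-SVP in the gas phase, in electronic energy, between the separate, relaxed molecules of the two sides.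

A first check concerns the medium. Going from the gas phase to a conductor-like polarizable continuum model of acetonitrile at B3LYP-D3(BJ)/def2-SVP, in electronic energy, raises the barrier, counted from the separated molecules, by 1.5 kcal/mol. A second model of the same solvent gives a close reading of that check: going from the gas phase to the SMD (solvation model based on density) continuum model of acetonitrile at B3LYP-D3(BJ)/def2-SVP, in electronic energy, raises the barrier, counted from the separated molecules, by 1.2 kcal/mol. For the other solvent, going from the gas phase to a conductor-like polarizable continuum model of toluene at B3LYP-D3(BJ)/def2-SVP, in electronic energy, moves the barrier, counted from the separated molecules, by 0.9 kcal/mol: the two values count as about the same.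

Last comes the barrier itself, across the methods. With the saddle point and the minima on both sides kept as optimised at B3LYP-D3(BJ)/def2-SVP, the barrier in electronic energy above the separated molecules in the gas phase comes to 15.5 kcal/mol at B3LYP-D3(BJ)/def2-SVP, 24.0 kcal/mol at B3LYP/6-31G(d), 13.6 kcal/mol at B3LYP-D3(BJ)/6-31G(d), 19.3 kcal/mol at M06-2X/6-31G(d) and 23.8 kcal/mol at M06-2X/def2-TZVP.

The blind forecast of 17.0 kcal/mol for the barrier in electronic energy above the separated molecules at M06-2X/def2-TZVP//B3LYP-D3(BJ)/def2-SVP in the gas phase lies 6.8 kcal/mol under the calculated value.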